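Look at the groups on the reacting atoms as drawn in `C[N:1](C)[CH:6](C)C.C[C:3](N)=[O:8]>>C[C@:3](N)([O:8][CH:6](C)C)[N:1](C)C`: N1 carries two methyl groups and the isopropyl carbon C6, and C3 carries a methyl group, an amino group and the doubly bound O8. Its class: steps of two public data sets, computed anew, in which bonds between the same elements form, break and change their order in the same pattern.

What are the two molecules? On the left you have a tertiary amine, with three carbon groups on N1 and no hydrogen on that nitrogen. Beside it stands acetamide, whose carbonyl carbon is C3 and whose carbonyl oxygen is O8. What does C6 bear? It has one hydrogen and two methyl groups, and its one bond to an atom other than carbon or hydrogen is C6-N1.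

Which bonds change? Read across the arrow and you find four of them. C6-N1 breaks. N1-C3 forms. C6-O8 forms. C3-O8 drops to a single bond. Two bonds form and one breaks, all in the same step, and you can see that the isopropyl group passes from the nitrogen of the amine to the oxygen of the amide. Which atoms take part? There are four, N1, C3, O8 and C6, and at the saddle point they form a ring of four atoms. The amino group on C3 appears unchanged on the right, and no hydrogen changes place.

What is new in the product? C3 now bears four different groups: its methyl group, its amino group, the isopropoxy group through O8 and the dimethylamino group through N1. It is drawn as a stereocentre.

The geometries come from B3LYP-D3(BJ)/def2-SVP; the barriers, electronic energies in the gas phase, count from the separated molecules. From B3LYP/def2-SVP to B3LYP-D3(BJ)/def2-SVP this step's barrier goes from 75.9 kcal/mol to 66.8 kcal/mol: by -9.1 kcal/mol. That move has a median of -5.4 kcal/mol in its class (121 steps computed alike) and runs from -7.3 kcal/mol to -4.1 kcal/mol in eight of ten: this step lies under the lower end of that span. The barrier at B3LYP/def2-SVP with the class's median added came within 1.9 kcal/mol of the barrier at B3LYP-D3(BJ)/def2-SVP in eight of ten or more of these steps: allow for as much on a next step of the class. For this step the sum is 70.5 kcal/mol and the barrier at B3LYP-D3(BJ)/def2-SVP 66.8 kcal/mol: 3.7 kcal/mol apart, outside the allowance; with nothing added the two barriers lie 9.1 kcal/mol apart; this step is itself among the 121 steps counted.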